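How can one saddle point have several barriers, and which of them is the barrier?

Look at the drawing: `COC(OC)[C-:3]([CH:2]=[CH2:7])[N+:8]#[C:9]C>>COC(OC)[C:3]1=[CH:2][CH2:7][C:9](C)=[N:8]1`. C3 carries the formal negative charge and bears the carbon with the two methoxy groups. N8, bonded to C3, carries the formal positive charge and is triple-bonded to C9, which bears a methyl group. C2 is also bonded to C3, and it is the inner carbon of the vinyl group, with C7 as its methylene end. C9-C7 is the one new bond, and it closes a five-membered ring of C3, C2, C7, C9 and N8. C3-C2 rises to a double bond, and C2-C7 drops to a single bond. C9-N8, drawn triple on the left, is drawn double on the right.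

The step drawn here, read from left to right, is a 1,5-electrocyclisation of a C-vinyl nitrile ylide.

How high does the saddle point of this step stand above the reactant? Does that height carry one number, or does it change with the kind of energy, the level and the medium?

Before any number, we fix the terms: energies are given in electronic energy at ωB97M-V/def2-TZVP//B3LYP-D3(BJ)/def2-SVP in the gas phase, unless something else is named, and a barrier is counted from the reactant at its lowest located minimum. On that footing the step has a barrier of 9.1 kcal/mol in electronic energy above the reactant at its lowest located minimum at ωB97M-V/def2-TZVP//B3LYP-D3(BJ)/def2-SVP in the gas phase.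

Now keep the saddle point and change the kind of energy, one move at a time. The zero-point energy comes in next, and the step shows a barrier of 8.6 kcal/mol in electronic energy with zero-point energy above the reactant at its lowest located minimum at ωB97M-V/def2-TZVP//B3LYP-D3(BJ)/def2-SVP in the gas phase.

The enthalpy of activation is the difference in heat content between the saddle point and the reactant at constant pressure.

Next comes a barrier of 7.9 kcal/mol in enthalpy above the reactant at its lowest located minimum at ωB97M-V/def2-TZVP//B3LYP-D3(BJ)/def2-SVP in the gas phase. On the geometry's own level, going from electronic energy to enthalpy at B3LYP-D3(BJ)/def2-SVP in the gas phase lowers the barrier, counted from the reactant at its lowest located minimum, by 1.2 kcal/mol.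

With free energy, the harmonic treatment gives a barrier of 9.8 kcal/mol in free energy (harmonic, 1 atm) above the reactant at its lowest located minimum at ωB97M-V/def2-TZVP//B3LYP-D3(BJ)/def2-SVP in the gas phase. The treatment of the low modes is the next choice, and it gives a barrier of 9.5 kcal/mol in free energy (low modes after Grimme, 1 atm) above the reactant at its lowest located minimum at ωB97M-V/def2-TZVP//B3LYP-D3(BJ)/def2-SVP in the gas phase.

The standard state is the last choice of this kind. The harmonic route ends at a barrier of 9.8 kcal/mol in free energy (harmonic, 1 M) above the reactant at its lowest located minimum at ωB97M-V/def2-TZVP//B3LYP-D3(BJ)/def2-SVP in the gas phase. The route with the treated low modes ends at a barrier of 9.5 kcal/mol in free energy (low modes after Grimme, 1 M) above the reactant at its lowest located minimum at ωB97M-V/def2-TZVP//B3LYP-D3(BJ)/def2-SVP in the gas phase.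

Now go back to electronic energy, keep the same geometries, and change only the method. Side by side, the barrier in electronic energy above the reactant at its lowest located minimum in the gas phase, always with the saddle point and the minima on both sides as optimised at B3LYP-D3(BJ)/def2-SVP, comes to 12.3 kcal/mol at B3LYP-D3(BJ)/def2-SVP, 10.9 kcal/mol at B3LYP-D3(BJ)/6-31G(d), 11.5 kcal/mol at M06-2X/6-31G(d) and 9.1 kcal/mol at ωB97M-V/def2-TZVP.

Against the geometry's own level, in electronic energy in the gas phase, the change from B3LYP-D3(BJ)/def2-SVP to B3LYP-D3(BJ)/6-31G(d)//B3LYP-D3(BJ)/def2-SVP lowers the barrier, counted from the reactant at its lowest located minimum, by 1.4 kcal/mol. Likewise, in electronic energy in the gas phase, the change from B3LYP-D3(BJ)/def2-SVP to M06-2X/6-31G(d)//B3LYP-D3(BJ)/def2-SVP moves the barrier, counted from the reactant at its lowest located minimum, by 0.8 kcal/mol, which counts as about the same.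

The continuum solvents come last. For the polar medium, going from the gas phase to a conductor-like polarizable continuum model of acetonitrile at B3LYP-D3(BJ)/def2-SVP, in electronic energy, moves the barrier, counted from the reactant at its lowest located minimum, by 0.6 kcal/mol, which counts as about the same, and going from the gas phase to the SMD (solvation model based on density) continuum model of acetonitrile at B3LYP-D3(BJ)/def2-SVP, in electronic energy, moves the barrier, counted from the reactant at its lowest located minimum, by 0.5 kcal/mol, which counts as about the same. For the other medium, going from the gas phase to a conductor-like polarizable continuum model of toluene at B3LYP-D3(BJ)/def2-SVP, in electronic energy, moves the barrier, counted from the reactant at its lowest located minimum, by 0.3 kcal/mol, which counts as about the same, and going from the gas phase to the SMD (solvation model based on density) continuum model of toluene at B3LYP-D3(BJ)/def2-SVP, in electronic energy, moves the barrier, counted from the reactant at its lowest located minimum, by 0.3 kcal/mol, which counts as about the same.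

So much for the climb; where does the step lead?

The step has a -42.1 kcal/mol reaction energy in electronic energy between the minima at the two ends of the path at B3LYP-D3(BJ)/def2-SVP in the gas phase.

The step also has a -52.0 kcal/mol reaction energy in electronic energy between the minima at the two ends of the path at ωB97M-V/def2-TZVP//B3LYP-D3(BJ)/def2-SVP in the gas phase.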